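Four bonds change in the step `COc1ccc([C:4]2=[CH:1][C:8](=O)[C@@H:6]2Cl)cc1>>COc1ccc(/[C:4]([CH:1]=[C:8]=O)=[CH:6]/Cl)cc1`, and the account has to begin with them. C8-C6 breaks. C8-C1 rises to a double bond, C4-C6 rises to a double bond, and C1-C4 drops to a single bond. Nothing in the drawing is made from scratch: no pair of atoms that starts out unbonded ends up bonded, and the one bond lost outright is the ring bond between the carbonyl carbon C8 and C6.

The reactant is drawn with a four-membered ring that carries a ketone. Its ring atoms are C4, C1, C8 and C6, in that sequence around the ring. C4 and C1 share the double bond of the ring; C8 bears the carbonyl oxygen; C6 bears a chlorine and a hydrogen and is the one stereocentre as drawn; C4 bears a benzene ring with a methoxy group in the para position, and C1 bears a hydrogen.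

In the product that ring is gone. C6, C4, C1 and C8 form an open chain, with the oxygen at the C8 end. C8 stands between two double bonds, one to C1 and one to oxygen. C4 keeps the methoxyphenyl group and is doubly bonded to C6, which keeps its chlorine and its hydrogen; the drawing fixes the arrangement around that double bond. The methoxyphenyl group itself has no bond on the list of changes.

The step drawn here, read from left to right, is an electrocyclic ring opening of a cyclobutenone to a vinylketene.

What the drawing leaves open can be put as questions. How high does the path climb between its two ends? Where along it does the transition state lie? Does the path pause on the way at a minimum of its own? And how does the product end stand against the reactant end?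

Two conventions apply to everything that comes next. The level is B3LYP-D3(BJ)/def2-SVP in the gas phase and the energies are given in electronic energy, unless something else is named; a barrier is counted from the minimum at the reactant end of the path. The charges are IAO charges and the bond orders are of Wiberg's kind, in the IAO basis.

The pair of atoms to keep in view is C8 and C6, joined in the reactant by the ring bond that has to go. At 7% of the stretch of the path in which the bonds change the electronic energy at B3LYP-D3(BJ)/def2-SVP in the gas phase is 14.2 kcal/mol above the minimum at the reactant end of the path, with C8-C6 at 1.70 Å (bond order 0.82). At what place on the path does this bond stand midway through its change? C8-C6 reaches half of its change at 49% of the stretch of the path in which the bonds change.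

The question of the summit comes next. The transition state comes at 58% of that stretch, and judged by how far the bond changes have come, the transition state is late. What does the pair C8 and C6 look like at that summit? At 58% of the stretch of the path in which the bonds change the electronic energy at B3LYP-D3(BJ)/def2-SVP in the gas phase is 32.6 kcal/mol above the minimum at the reactant end of the path, with C8-C6 at 2.17 Å (bond order 0.38). The calculation assigns the step a barrier of 32.6 kcal/mol in electronic energy above the minimum at the reactant end of the path at B3LYP-D3(BJ)/def2-SVP in the gas phase. Right beside it stands a barrier of 34.6 kcal/mol in electronic energy above the minimum at the reactant end of the path at ωB97M-V/def2-TZVP//B3LYP-D3(BJ)/def2-SVP in the gas phase. As for a minimum on the way, the path runs in one stage.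

Beyond the summit, the same pair of atoms is again the thing to look at. At 96% of the stretch of the path in which the bonds change the electronic energy at B3LYP-D3(BJ)/def2-SVP in the gas phase is 23.8 kcal/mol above the minimum at the reactant end of the path, with C8-C6 at 2.51 Å (bond order 0.11). The point at 96% of that stretch is not the path's end: its energy stands 22.6 kcal/mol above the minimum at the product end of the path. The step has a reaction energy in electronic energy between the minima at the two ends of the path at B3LYP-D3(BJ)/def2-SVP in the gas phase that comes to 1.2 kcal/mol.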